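Here is the drawing with the bonds we have to make and break: `CCC[C-:1]([N+:3](C)=[CH2:6])[CH:9]=[C:10](C)[CH3:8]>>CCC/[C:1]([N:3](C)[CH3:6])=[CH:9]/[C:10](C)=[CH2:8]`. Let us read it slowly. H8 is bonded to C8, a methyl carbon on C10, and it has to end up on C6, the methylene carbon on N3. So H8-C6 forms and H8-C8 breaks.

The rest of the drawing rearranges around those two bonds. On the left, N3 carries the formal plus charge and C1 the formal minus charge. N3-C6 drops to a single bond and C10-C9 drops to a single bond, while C9-C1 rises to a double bond and C8-C10 rises to a double bond. On the right both charges are gone, N3 is neutral with three single bonds to carbon, and the chain of C1, C9, C10 and C8 carries two double bonds.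

The step drawn here, read from left to right, is a [1,6] shift of hydrogen from a methyl group, cis to the dipole on the far carbon of the vinyl group, to the methylene end of a vinyl azomethine ylide, giving an N-methyl-1-aminodiene.

The saddle point and the minima on both sides are optimised at B3LYP-D3(BJ)/def2-SVP, and every other level we write up here is a single point on those structures. Three questions go on the board. How high is the saddle point above the reactant? What is the energy difference between reactant and product? And how far do those two numbers differ from one level to the next?

For the energies on this board, here the level is B3LYP-D3(BJ)/def2-SVP in the gas phase, energies are told in electronic energy and a barrier is measured from the reactant at its lowest located minimum, save where something else is named. The calculation finds a barrier of 5.9 kcal/mol at B3LYP-D3(BJ)/def2-SVP in the gas phase, in electronic energy, above the reactant at its lowest located minimum. For the step as a whole we write down a -20.7 kcal/mol reaction energy at B3LYP-D3(BJ)/def2-SVP in the gas phase, in electronic energy, between the reactant and the product, each at its lowest located minimum.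

Now we keep one functional and take two basis sets. Here we write a barrier of 7.4 kcal/mol at M06-2X/6-31G(d)//B3LYP-D3(BJ)/def2-SVP in the gas phase, in electronic energy, above the reactant at its lowest located minimum. The entry for the step as a whole is a -25.0 kcal/mol reaction energy at M06-2X/6-31G(d)//B3LYP-D3(BJ)/def2-SVP in the gas phase, in electronic energy, between the reactant and the product, each at its lowest located minimum. Next to these we note that in electronic energy in the gas phase, the change from B3LYP-D3(BJ)/def2-SVP to M06-2X/6-31G(d)//B3LYP-D3(BJ)/def2-SVP raises the barrier, counted from the reactant at its lowest located minimum, by 1.5 kcal/mol.

The same functional with the other basis set comes next. The column opens with a barrier of 8.8 kcal/mol at M06-2X/6-311+G(d,p)//B3LYP-D3(BJ)/def2-SVP in the gas phase, in electronic energy, above the reactant at its lowest located minimum. Beneath it stands a -23.9 kcal/mol reaction energy at M06-2X/6-311+G(d,p)//B3LYP-D3(BJ)/def2-SVP in the gas phase, in electronic energy, between the reactant and the product, each at its lowest located minimum. Next to these we note that in electronic energy in the gas phase, the change from B3LYP-D3(BJ)/def2-SVP to M06-2X/6-311+G(d,p)//B3LYP-D3(BJ)/def2-SVP raises the barrier, counted from the reactant at its lowest located minimum, by 2.9 kcal/mol.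

The last column belongs to another functional and another basis set. At the top we write a barrier of 5.8 kcal/mol at PBE0-D3(BJ)/def2-TZVP//B3LYP-D3(BJ)/def2-SVP in the gas phase, in electronic energy, above the reactant at its lowest located minimum. Beneath it goes a -20.0 kcal/mol reaction energy at PBE0-D3(BJ)/def2-TZVP//B3LYP-D3(BJ)/def2-SVP in the gas phase, in electronic energy, between the reactant and the product, each at its lowest located minimum. Next to these we note that in electronic energy in the gas phase, the change from B3LYP-D3(BJ)/def2-SVP to PBE0-D3(BJ)/def2-TZVP//B3LYP-D3(BJ)/def2-SVP moves the barrier, counted from the reactant at its lowest located minimum, by 0.1 kcal/mol: the two values count as about the same.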